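`CC(C)(C)[CH:9]=[N+:5]=[N-:2].c1coc([C:7]#[CH:4])n1`

The forecaster thought of the diazo carbon C9 as the nucleophilic end on seeing `CC(C)(C)[CH:9]=[N+:5]=[N-:2].c1coc([C:7]#[CH:4])n1>>CC(C)(C)[C@@H:9]1[N:5]=[N:2][C:7](c2ncco2)=[CH:4]1`. It reasoned that the terminal nitrogen N2 would be the electrophilic end.

As drawn, from left to right, this step is a 1,3-dipolar cycloaddition of a diazo compound to an alkyne.

Partner A is `CC(C)(C)[CH:9]=[N+:5]=[N-:2]`, which bears N2, N5 and C9, and partner B is `[CH:4]#[C:7]c1ncco1`, which bears C4 and C7. C9 carries a hydrogen and the tert-butyl group, C4 is the terminal alkyne carbon with its hydrogen, and C7 carries the oxazole ring. C9-C4 and N2-C7 are the two bonds that form. In the drawn product, C9, N5, N2, C7 and C4 make up a ring of five atoms. N5 and N2 are joined by a double bond there, and so are C7 and C4. C9-N5 drops to a single bond.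

Which of the two new bonds should be further along at the saddle point? The forecaster reasoned that the oxazole ring on C7 would pull electron density from the triple bond and leave C4 the more electron-poor site. It expected C9-C4 to be the more advanced bond, since that bond would join the nucleophilic carbon to the electron-poor terminus. It expected N2-C7 to lag, because the nitrogen end should be a weaker partner and C7 carries the ring. The forecaster concluded that the N2-C7 distance would be clearly longer than the C9-C4 distance.

How high should the climb be? The forecaster reasoned that the tert-butyl group would raise the highest occupied orbital of partner A, and that the oxazole ring would lower the lowest unoccupied orbital of partner B. It expected the narrower gap to help, but it thought that the stiffness of the alkyne and the tert-butyl group would add a cost. It reasoned that counting from the complex of the two partners would add to the height. The forecaster judged these terms together to reach one figure for the barrier.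

Where should the saddle point lie along the path? The forecaster inferred an early transition state from a strongly exothermic step with long forming bonds.

Now the optimised saddle point. The structure has a C9-C4 distance of 2.19 Å at the transition state. The forecast of 2.20 Å for C9-C4 came out 0.01 Å too long, which counts as a hit.

The other new bond is N2-C7, and here the calculation locates an N2-C7 distance of 2.51 Å. The forecast of 2.62 Å for N2-C7 came out 0.11 Å too long, which counts as a hit.

The path ends with a C9-C4 distance of 1.49 Å at the product end of the path and an N2-C7 distance of 1.44 Å.

The next measure is bond order, and bond orders are Wiberg bond orders in the IAO basis, at B3LYP-D3(BJ)/def2-SVP. The saddle point carries a C9-C4 bond order of 0.33 at the transition state and an N2-C7 bond order of 0.18. The bonds already present in the partners appear there as a C9-N5 bond order of 1.30, a C4-C7 bond order of 2.51 and an N5-N2 bond order of 2.32. C9-C4 has made 32% of its change in bond order, and N2-C7 has made 16% of its change in bond order. On average the two forming bonds stand at 24% of their change in bond order, with a synchronicity of 0.68 at the transition state. The blind forecast that the transition state would be early holds: the saddle point is early. The path runs in one stage, and along the path N2-C7 lags behind C9-C4.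

What does it cost to reach this structure? What follows is electronic energy with zero-point energy at M06-2X/def2-TZVP on geometries from B3LYP-D3(BJ)/def2-SVP in the gas phase, with each barrier counted from the complex of the two partners, wherever nothing else is named. The frontier orbitals come before the energies of the path. Partner A has the HOMO of partner A at -5.7 eV at B3LYP-D3(BJ)/def2-SVP and the LUMO of partner A at -1.2 eV at B3LYP-D3(BJ)/def2-SVP. Partner B has the HOMO of partner B at -6.8 eV at B3LYP-D3(BJ)/def2-SVP and the LUMO of partner B at -1.3 eV at B3LYP-D3(BJ)/def2-SVP. The gap from the HOMO of partner B to the LUMO of partner A at B3LYP-D3(BJ)/def2-SVP, 5.6 eV, is larger than the gap from the HOMO of partner A to the LUMO of partner B at B3LYP-D3(BJ)/def2-SVP, 4.3 eV.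

Across the step as drawn, the calculation gives a reaction energy that comes to -48.7 kcal/mol between the minima at the two ends of the path, in electronic energy with zero-point energy at M06-2X/def2-TZVP//B3LYP-D3(BJ)/def2-SVP in the gas phase.

The climb can be taken apart into the distortion of each partner and the interaction between them. The electronic distortion energy of partner A at B3LYP-D3(BJ)/def2-SVP in the gas phase, 13.0 kcal/mol, is larger than that of partner B, 7.8 kcal/mol. The two distorted partners meet with an electronic interaction energy of -13.4 kcal/mol between the two distorted partners at the transition state at B3LYP-D3(BJ)/def2-SVP in the gas phase. The 13.0 kcal/mol of electronic energy to distort partner A, the 7.8 kcal/mol of electronic energy to distort partner B and the electronic interaction energy of -13.4 kcal/mol between them add up to the barrier of 7.4 kcal/mol in electronic energy above the separated molecules at B3LYP-D3(BJ)/def2-SVP in the gas phase.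

The step has a barrier that comes to 17.4 kcal/mol above the complex of the two partners, in electronic energy with zero-point energy at M06-2X/def2-TZVP//B3LYP-D3(BJ)/def2-SVP in the gas phase. The blind forecast of 13.0 kcal/mol for the barrier in electronic energy with zero-point energy above the complex of the two partners at M06-2X/def2-TZVP//B3LYP-D3(BJ)/def2-SVP in the gas phase came out 4.4 kcal/mol too low.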